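On seeing `CC(C)(C)c1cocn1` next to `CC(C)(C)C1(C=O)C=N1`, the forecaster thought of a ring contraction. A five-membered ring with one nitrogen and one oxygen becomes a three-membered ring that carries a formyl group. The labelled reaction is `CC(C)(C)[c:9]1[n:1][cH:5][o:6][cH:8]1>>CC(C)(C)[C:9]1([CH:8]=[O:6])[N:1]=[CH:5]1`. C5 stands between N1 and O6 in the reactant. C9 carries the tert-butyl group and is joined to N1 and to C8. On the way to the product the C5-O6 bond breaks and the C9-C5 bond forms, and C8 keeps O6 as the oxygen of the aldehyde. The reacting atoms form a ring of four atoms at the transition state.

The forecaster reasoned that the reactant has a delocalised ring to give up. It reasoned that the product offers a small ring with a double bond inside it and a quaternary carbon in exchange. The barrier was expected to lie above the reaction energy, because breaking and forming should run unevenly through a species that would have lost its delocalisation and would have received little from the new bond. The tert-butyl group was expected to change the barrier only slightly. From the energy cost of the step the forecaster inferred that the transition state should look like the product. The carbon-oxygen bond should then be long and essentially gone, while the new carbon-carbon bond should be close to its final length but still stretched.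

Geometry comes before energy. The path starts with C5-O6 at 1.35 Å at the reactant end of the path and ends with C9-C5 at 1.46 Å at the product end of the path. At the saddle point the calculation gives 1.96 Å for C9-C5 and 2.19 Å for C5-O6 at the transition state, and the structure has a single imaginary frequency of 685i cm-1. In that mode, C9-C5 makes up 86% of the stretching of the two forming and breaking bonds in the imaginary mode. How the two bonds share the change is a matter of bond orders; here charges are IAO charges and bond orders are Wiberg bond orders in the IAO basis, at B3LYP-D3(BJ)/def2-SVP. The calculation gives a bond order of 0.37 for C9-C5 at the transition state and a bond order of 0.24 for C5-O6. In terms of progress, C9-C5 stands at 38% of its change in bond order, and C5-O6 stands at 81% of its change in bond order. As for the sequence, along the path C5-O6 changes before C9-C5, and the path has a single stage. The oxygen atom goes from O6 with a charge of -0.24 e at the reactant end of the path to O6 with a charge of -0.48 e at the transition state.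

The remaining question is the height of the saddle point. For what follows, energies are given in electronic energy at ωB97M-V/def2-TZVP//B3LYP-D3(BJ)/def2-SVP in the gas phase, unless something else is named, and a barrier is counted from the minimum at the reactant end of the path. The calculation gives a 91.0 kcal/mol barrier in electronic energy above the minimum at the reactant end of the path at ωB97M-V/def2-TZVP//B3LYP-D3(BJ)/def2-SVP in the gas phase. For the step as a whole it gives a reaction energy of 46.1 kcal/mol in electronic energy between the minima at the two ends of the path at ωB97M-V/def2-TZVP//B3LYP-D3(BJ)/def2-SVP in the gas phase.

The verdicts can now be taken item by item. On the barrier: the blind forecast of 58.0 kcal/mol for the barrier in electronic energy above the minimum at the reactant end of the path at ωB97M-V/def2-TZVP//B3LYP-D3(BJ)/def2-SVP in the gas phase came out 33.0 kcal/mol too low. On the new bond: the blind forecast of 1.85 Å for C9-C5 at the transition state came out 0.11 Å too short, which counts as a hit. On the breaking bond: the forecast of 2.05 Å for C5-O6 came out 0.14 Å too short, which counts as a hit. On the position of the saddle point along the path: the blind forecast that the transition state would be late does not hold: this is a central transition state.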